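Bonds to make and break in `C[C@:1]12[C@@H]([N+](=O)[O-])[C@H](C3CC3)[C@H:6]([N:5]=[N:7]1)[N:8]=[N:9]2>>C[C:1]1=[N:7][N:5]=[CH:6][C@@H](C2CC2)[C@@H]1[N+](=O)[O-].[N:8]#[N:9]`: C1-N9 and N8-C6 break, no two atoms that were apart get joined, and N8 and N9 leave as dinitrogen while N9-N8 rises to a triple bond. Now the reactant, as drawn. It is one molecule in which C1 and C6 are linked by three separate paths. One path is N7 and N5, double-bonded to each other, with N7 on C1 and N5 on C6. The second is N9 and N8, also double-bonded to each other, with N9 on C1 and N8 on C6. The third runs through two carbons, each carrying one hydrogen: the carbon on C1 bears the nitro group, and the carbon on C6 bears the cyclopropyl group. C1 itself carries a methyl group, and C6 carries a hydrogen. On the path of N7 and N5, C1-N7 rises to a double bond, C6-N5 rises to a double bond, and N5-N7 drops to a single bond. The organic product has a six-membered ring of four carbons and two nitrogens.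

For this reaction's class there is a card (the numbers of one class's reactions, counted together), made from 30 reactions that we computed ourselves; as drawn, each is a retro-Diels-Alder loss of dinitrogen from the bridged adduct of an azine and an alkene or allene; they all start from the adduct of 3-methyl-1,2,4,5-tetrazine and an (E)-1,2-disubstituted alkene. A barrier counts from the minimum at the reactant end of the path; all energies are electronic, at ωB97M-V/def2-TZVP//B3LYP-D3(BJ)/def2-SVP in the gas phase. Half of the card's barriers lie under 12.0 kcal/mol, half over it; the middle eight tenths reach from 11.4 kcal/mol to 13.0 kcal/mol. The card checks itself: one member is left out and estimated by the median of the rest, and so each in turn; the mean miss is 0.6 kcal/mol, and for 100% of the members the estimate comes within two kcal/mol. This reaction's own estimate, made without it, is 12.1 kcal/mol. The calculation on this reaction itself puts the barrier at 11.9 kcal/mol. Among the card's barriers this one lies inside the span that holds eight of ten. The estimate stands 0.2 kcal/mol too high, which is smaller than the 0.6 kcal/mol that the card errs by on the mean. The two breaking bonds go by length on the card: the shorter of each reaction with the shorter ones, the longer with the longer; at the saddle point, the card has the shorter breaking bond (N8-C6 here) between 1.77 Å and 1.81 Å in eight of ten reactions and estimates 1.79 Å; calculated: 1.77 Å; the card has the longer breaking bond (C1-N9 here) between 1.81 Å and 1.85 Å in eight of ten reactions and estimates 1.83 Å; calculated: 1.84 Å.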